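In `Fc1ccccc1[C:2]#[N+:8][S-:4].CO[C:6]#[CH:9]>>CO[c:6]1[s:4][n:8][c:2](-c2ccccc2F)[cH:9]1`, the bonds to be made are C2-C9 and S4-C6, and no bond is broken outright: C2-N8 and C9-C6 remain, and each drops from a triple bond to a double bond. The step drawn here, read from left to right, is a 1,3-dipolar cycloaddition of a nitrile sulfide to an alkyne.

The first reactant, `Fc1ccccc1[C:2]#[N+:8][S-:4]`, supplies a chain of three atoms, C2, N8 and S4. As drawn, C2 is triply bonded to N8, which carries a formal positive charge. S4 is singly bonded to N8, carries a formal negative charge and has no second neighbour, so it is a terminal atom of the chain. At its other end, C2 bears a benzene ring, and a fluorine atom stands on the ring carbon next to the point of attachment. The second reactant, `[CH:9]#[C:6]OC`, is methoxyacetylene, a terminal alkyne with two reacting carbons. C9 bears one hydrogen, and C6 bears the oxygen of the methoxy group. The two molecules are joined end to end in a fixed pairing: C2, the aryl-bearing carbon, meets C9, the hydrogen-bearing carbon, and S4 meets C6, the methoxy-bearing carbon. The fluorinated ring, the methoxy group and the hydrogen on C9 take no part in the bond changes. The new ring in `CO[c:6]1[cH:9][c:2](-c2ccccc2F)[n:8][s:4]1`, an isothiazole, has five members, and the nitrogen-sulfur bond of the first reactant is now one of its sides. Both formal charges are gone, and C6 now bears sulfur and the methoxy oxygen.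

The geometries come from B3LYP-D3(BJ)/def2-SVP; the barriers, electronic energies in the gas phase, count from the separated molecules. From B3LYP-D3(BJ)/def2-SVP to ωB97M-V/def2-TZVP this step's barrier goes from 8.1 kcal/mol to 10.9 kcal/mol: by +2.8 kcal/mol. For that change the class's median is +3.9 kcal/mol over 298 steps computed alike; eight of ten lie between +3.2 kcal/mol and +5.3 kcal/mol; this step lies under the lower end of that span. In eight of ten or more of these steps the class's median, added to the barrier at B3LYP-D3(BJ)/def2-SVP, gave the barrier at ωB97M-V/def2-TZVP to within 1.4 kcal/mol: on a next step of the class computed alike allow for that much. For this step too the sum came within the allowance: 12.0 kcal/mol, 1.1 kcal/mol from its barrier at ωB97M-V/def2-TZVP.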